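Start with what sits on the ring of `C[C@@H:3]1[CH:8]=[C:1](c2ncco2)[CH2:5][C:6](=O)[O:9]1`. It is a six-membered lactone: O9 joins the carbonyl carbon C6 to C3, and C3 carries a methyl group and one hydrogen. C8 stands next to C3 and carries one hydrogen, and a double bond joins it to C1. C1 carries the oxazole ring. C5 is a methylene group linking C1 to C6, and C6 already holds a double bond to its carbonyl oxygen.

Now count what has to happen for the ring to lose carbon dioxide, `O=[C:6]=[O:9]`. Two bonds break, C5-C6 and C3-O9. O9-C6 rises to a double bond, and C6 leaves with its two oxygens. On the carbon chain left behind, C5-C1 rises to a double bond, C8-C3 rises to a double bond, and C1-C8 drops to a single bond. What remains is a diene with a methylene end at C5 and the oxazole ring on C1.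

Both paths change the same bonds, and the list of bonds does nothing to tell them apart. They differ in the shape of the new alkene at C3 and C8. The Z-alkene path runs from `C[C@@H:3]1[CH:8]=[C:1](c2ncco2)[CH2:5][C:6](=O)[O:9]1` to `[CH2:5]=[C:1](/[CH:8]=[CH:3]\C)c1ncco1`, and the E-alkene path runs from `C[C@H:3]1[CH:8]=[C:1](c2ncco2)[CH2:5][C:6](=O)[O:9]1` to `[CH2:5]=[C:1](/[CH:8]=[CH:3]/C)c1ncco1`. The two starting drawings differ in the configuration at C3 alone: they are mirror images, and either enantiomer can take either path. In the Z-alkene the methyl group and C1 stand on the same side of the new double bond, and in the E-alkene they stand on opposite sides.

From these structures one would look to the methyl group on C3 for any difference. The forecaster reasoned that the two starting materials would have equal energies and that any difference would have to lie in the transition states. The forecaster pictured the methyl group as pseudoequatorial on the E-alkene path. On the Z-alkene path it would have to sit pseudoaxial, close to the forming diene. That placement should carry an energy penalty, and the cis arrangement at the new alkene should add to it. The forecaster expected that the E-alkene path would have the lower barrier, and it guessed a definite figure for the gap.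

Barriers are counted from the reactant at its lowest located minimum; unless something else is named they are given in electronic energy, in the gas phase, at ωB97M-V/def2-TZVP//B3LYP-D3(BJ)/def2-SVP. The blind forecast that the E-alkene path would have the lower barrier holds: the barrier in electronic energy above the reactant at its lowest located minimum at ωB97M-V/def2-TZVP//B3LYP-D3(BJ)/def2-SVP in the gas phase on the Z-alkene path, 49.9 kcal/mol, is higher than that on the E-alkene path, 41.6 kcal/mol. On the size of the gap, the blind forecast of 2.5 kcal/mol for the gap by which the E-alkene path would lie below the other, both barriers taken in electronic energy above the reactant at its lowest located minimum at ωB97M-V/def2-TZVP//B3LYP-D3(BJ)/def2-SVP in the gas phase, came out 5.8 kcal/mol too small. The E-alkene path is favoured over the Z-alkene path, of the paths computed, and the barrier in electronic energy above the reactant at its lowest located minimum at ωB97M-V/def2-TZVP//B3LYP-D3(BJ)/def2-SVP in the gas phase of the E-alkene path lies 8.3 kcal/mol below that of the Z-alkene path.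

What do the two transition states look like? The place to look is the pair of bonds that have to go. The charges are IAO charges and the bond orders are of Wiberg's kind, in the IAO basis, at B3LYP-D3(BJ)/def2-SVP. As for where each transition state sits on the way from lactone to diene and carbon dioxide, the transition state is central in both paths. Which of the two breaking bonds has moved on at each saddle point, the carbon-oxygen bond or the carbon-carbon bond? At the Z-alkene transition state, C3-O9 is further along than C5-C6. At the E-alkene transition state, C3-O9 is further along than C5-C6. The two paths are about the same in the mean share of their change in bond order that the two breaking bonds have made, the charge on C5, the charge on C3, the charge on O9, the charge on C6 and the synchronicity, all at the transition state.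

Beyond the saddle point lie the separate products, the diene and carbon dioxide. The reaction energy in electronic energy between the separate, relaxed molecules of the two sides at ωB97M-V/def2-TZVP//B3LYP-D3(BJ)/def2-SVP in the gas phase on the Z-alkene path, 7.0 kcal/mol, is higher than that on the E-alkene path, 5.3 kcal/mol. The same two transition states carry a second pair of barriers: the barrier in electronic energy above the reactant at its lowest located minimum at B3LYP-D3(BJ)/def2-SVP in the gas phase on the Z-alkene path, 42.3 kcal/mol, is higher than that on the E-alkene path, 34.8 kcal/mol.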